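Start with what the forecaster could see, and what not. It saw the two drawn structures, `C[c:1]1[n:8][cH:9][cH:3][o:2]1` and `C[C:1]1=[N:8][C@H:9]1[CH:3]=[O:2]`, the list of bonds that change, and the method; it saw no number. You can read the same things off the drawing. The reactant is a ring of five atoms in which C1 bears a methyl group and is bonded to both N8 and O2. In the product C1, N8 and C9 make a ring of three atoms, and C9 carries an aldehyde group built from C3 and O2. So C1-O2 breaks and C1-C9 forms.

How did the forecaster reason from there? It reasoned that the step destroys the delocalization of the five-membered ring. It expected the small ring of the product to be costly as well, so the step should be strongly endothermic. From that the forecaster concluded that the transition state would look like the product. It pictured C1-O2 stretched beyond a normal single bond, and it expected C1-C9 to be on the way to closing yet still longer than a finished bond. The forecaster thought that the nitrogen could help hold C1 while the oxygen leaves. It thought that the growing aldehyde would take up the released electrons. For the barrier it guessed a value that it judged typical of losing such a ring while making a small one.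

Now to the calculation, geometry before energy. What does the saddle point look like? The calculation gives lengths of 2.02 Å for C1-C9 and 2.47 Å for C1-O2 at the transition state. For scale, it gives C1-O2 measuring 1.36 Å at the reactant end of the path and C1-C9 measuring 1.47 Å at the product end of the path. The reacting atoms form a ring of four atoms there, and the calculation finds a single imaginary frequency of 585i cm-1.

How far has each bond come? A word on the yardstick: the charges are IAO charges and the bond orders are of Wiberg's kind, in the IAO basis, at B3LYP-D3(BJ)/def2-SVP. By that yardstick C1-O2 stands at 91% of its change in bond order at the transition state, while C1-C9 stands at 33% of its change in bond order. The calculation also gives a synchronicity of 0.53 at the transition state. As for the course of events, the path runs in two stages through a single transition state, with no minimum between them. Which bond moves in the imaginary mode? There, of the stretching of the two forming and breaking bonds in the imaginary mode, C1-C9 makes up 99%. Where do the electrons go? The calculation puts -0.25 e on O2 at the reactant end of the path and then -0.53 e on O2 at the transition state.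

Now you need the energies, and a convention for them: barriers are counted from the minimum at the reactant end of the path; unless something else is named they are given in electronic energy, in the gas phase, at M06-2X/def2-TZVP//B3LYP-D3(BJ)/def2-SVP. The calculation gives a reaction energy of 40.9 kcal/mol in electronic energy between the minima at the two ends of the path at M06-2X/def2-TZVP//B3LYP-D3(BJ)/def2-SVP in the gas phase. The climb itself comes out as an 82.5 kcal/mol barrier in electronic energy above the minimum at the reactant end of the path at M06-2X/def2-TZVP//B3LYP-D3(BJ)/def2-SVP in the gas phase.

That leaves the verdicts, guess by guess. On the look of the saddle point: the blind forecast that the transition state would be late holds: the transition state is late. On the closing bond: the blind forecast of 2.05 Å for C1-C9 at the transition state came out 0.03 Å too long, which counts as a hit. On the opening bond: the forecast of 1.95 Å for C1-O2 came out 0.52 Å too short. And on the height of the climb: the blind forecast of 63.0 kcal/mol for the barrier in electronic energy above the minimum at the reactant end of the path at M06-2X/def2-TZVP//B3LYP-D3(BJ)/def2-SVP in the gas phase came out 19.5 kcal/mol too low.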